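Let us start with what is drawn on the board. In `CC(C)C[C@@H:9]([CH:8]=[CH2:7])[O:6][C:2]#[N:5]` the carbon C9 carries three groups: the isobutyl chain, the vinyl group made of C8 and C7, and the oxygen O6. That oxygen is bonded to the cyanate carbon C2, whose other neighbour is the terminal nitrogen N5. On the other side we have `CC(C)C/[CH:9]=[CH:8]\[CH2:7][N:5]=[C:2]=[O:6]`. N5-C7 forms and O6-C9 breaks. C2-O6 rises to a double bond, and so does C9-C8. C8-C7 drops to a single bond, and C2-N5 drops from a triple to a double bond. Counting round, the reacting atoms form a ring of six atoms at the transition state.

What would we say without a computer? The forecaster reasoned that oxygen pulls density from C9 and loosens its bond to that carbon, and that the nitrogen end should readily attack C7. It reasoned that shifts of this type are among the easiest sigmatropic rearrangements, so the barrier should lie under that of an all-carbon rearrangement. For the reaction energy, the forecaster argued that the isocyanate connectivity should be intrinsically the stabler one. It expected the move of the alkene from a terminal to an internal position to add some stabilisation, and it expected the cis geometry of the new double bond to cost a part of that back.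

Now we need a convention: what follows is electronic energy at ωB97M-V/def2-TZVP on geometries from B3LYP-D3(BJ)/def2-SVP in the gas phase wherever nothing else is named, with each barrier counted from the reactant at its lowest located minimum. For the saddle point the calculation finds a barrier of 20.2 kcal/mol in electronic energy above the reactant at its lowest located minimum at ωB97M-V/def2-TZVP//B3LYP-D3(BJ)/def2-SVP in the gas phase. The blind forecast of 22.0 kcal/mol for the barrier in electronic energy above the reactant at its lowest located minimum at ωB97M-V/def2-TZVP//B3LYP-D3(BJ)/def2-SVP in the gas phase came out 1.8 kcal/mol too high, which counts as a hit. On the energy balance of the two sides, the blind forecast of -28.0 kcal/mol for the reaction energy in electronic energy between the separate, relaxed molecules of the two sides at ωB97M-V/def2-TZVP//B3LYP-D3(BJ)/def2-SVP in the gas phase came out 4.0 kcal/mol too low.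

We now walk through the kinds of energy. As the opening correction, going from electronic energy to electronic energy with zero-point energy at B3LYP-D3(BJ)/def2-SVP in the gas phase moves the barrier, counted from the reactant at its lowest located minimum, by 0.8 kcal/mol, which counts as about the same. Next, going from electronic energy to enthalpy at B3LYP-D3(BJ)/def2-SVP in the gas phase lowers the barrier, counted from the reactant at its lowest located minimum, by 1.2 kcal/mol. With the harmonic entropy included we get a barrier of 20.5 kcal/mol in free energy (harmonic, 1 atm) above the reactant at its lowest located minimum at ωB97M-V/def2-TZVP//B3LYP-D3(BJ)/def2-SVP in the gas phase. The treatment of low modes after Grimme places each vibration's entropy between that of a harmonic oscillator and that of a free rotor, closer to the rotor the softer the vibration, while zero-point energy and enthalpy stay harmonic. Treated that way, the same saddle point has a barrier of 20.1 kcal/mol in free energy (low modes after Grimme, 1 atm) above the reactant at its lowest located minimum at ωB97M-V/def2-TZVP//B3LYP-D3(BJ)/def2-SVP in the gas phase. At the other standard state we write down a barrier of 20.1 kcal/mol in free energy (low modes after Grimme, 1 M) above the reactant at its lowest located minimum at ωB97M-V/def2-TZVP//B3LYP-D3(BJ)/def2-SVP in the gas phase.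

There remains the question from where we count. Taking the other starting point, the computed path yields a barrier of 16.8 kcal/mol in electronic energy above the minimum at the reactant end of the path at ωB97M-V/def2-TZVP//B3LYP-D3(BJ)/def2-SVP in the gas phase.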